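A forecaster working blind had the drawn structures, the bonds that change, the level and the medium, and no number of the calculation: no energy, no length, no bond order. The reaction on the page is `Clc1ccccc1[N:8]=[N+:7]=[N-:9].FC(F)C[C:4]#[CH:6]>>FC(F)C[c:4]1[n:8](-c2ccccc2Cl)[n:7][n:9][cH:6]1`. As drawn, from left to right, this step is a 1,3-dipolar cycloaddition of an azide to an alkyne. Partner A is `[N-:9]=[N+:7]=[N:8]c1ccccc1Cl`, which bears N7, N8 and N9, and partner B is `[CH:6]#[C:4]CC(F)F`, which bears C4 and C6. In partner A, N8 bears the ortho-chlorophenyl ring, N7 stands in the middle of the three-nitrogen chain and N9 is its terminal atom. In partner B, C4 carries the difluoroethyl chain and C6 carries a hydrogen. Two bonds form, N8-C4 and N9-C6. The product holds a ring of five atoms, three of them nitrogen and two of them carbon.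

The forecaster reasoned that the difluoromethyl group would lower the orbitals of the alkyne slightly through induction. It reasoned that the ortho chlorine would do the same for the azide. It thought that neither partner would be strongly activated. The forecaster concluded that the barrier above the complex of the two partners would carry no special lowering from either group. Turning to the bonds, the forecaster mistook N9 for the more nucleophilic end, which in an azide is the substituted nitrogen, here N8. It expected C6 to be the more accessible electrophilic site. The pairing of C4 with N8 should be the less accessible one, with a substituted carbon meeting the aryl-bearing nitrogen. The forecaster expected N9-C6 to be the shorter forming bond at the saddle point and N8-C4 the longer one. It reasoned that both would still be clearly longer than in the finished ring. It assumed that the alkyne would be only partly bent. The forecaster concluded that the transition state would be central.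

In the calculation, the path runs in one stage, and the saddle point carries a single imaginary frequency of 417i cm-1. Both forming bonds take part in that mode: N9-C6 makes up 67% of the stretching of the two forming bonds in the imaginary mode, and N8-C4 makes up 33% of the stretching of the two forming bonds in the imaginary mode. The optimised structure has N9-C6 at 2.10 Å at the transition state. The forecast of 2.15 Å for N9-C6 turned out 0.05 Å too long, which counts as a hit. Its partner bond stands at N8-C4 at 2.22 Å. The forecast of 2.30 Å for N8-C4 turned out 0.08 Å too long, which counts as a hit. In the finished ring the calculation places N9-C6 at 1.36 Å at the product end of the path and N8-C4 at 1.37 Å.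

Two further measures enter next: the bond orders are of Wiberg's kind, in the IAO basis and the charges are IAO charges, at B3LYP-D3(BJ)/def2-SVP. The saddle point has N8-C4 with a bond order of 0.25 at the transition state and N9-C6 with a bond order of 0.34. Inside the two partners the same structure has N7-N9 with a bond order of 2.12 and C4-C6 with a bond order of 2.52. Along the path, N8-C4 has made 20% of its change in bond order, and N9-C6 has made 25% of its change in bond order. The same point shows a synchronicity of 0.90 at the transition state. Averaged over the pair, the two forming bonds have made 23% of their change in bond order on average at the transition state. The blind forecast that the transition state would be central does not hold: this is an early transition state.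

The charges are read atom by atom. The path starts with N8 with a charge of -0.25 e at the reactant end of the path and reaches N8 with a charge of -0.20 e at the transition state. At the other end of the azide it starts with N9 with a charge of -0.16 e at the reactant end of the path and reaches N9 with a charge of -0.13 e at the transition state. Over the whole molecules the saddle point has a net charge of -0.02 e on partner A at the transition state and a net charge of 0.02 e on partner B at the transition state.

The energies come next, and energies are given in electronic energy at ωB97M-V/def2-TZVP//B3LYP-D3(BJ)/def2-SVP in the gas phase and a barrier is counted from the complex of the two partners, unless something else is named. Partner A has the HOMO of partner A at -6.4 eV at B3LYP-D3(BJ)/def2-SVP and the LUMO of partner A at -1.3 eV at B3LYP-D3(BJ)/def2-SVP. Partner B has the HOMO of partner B at -7.8 eV at B3LYP-D3(BJ)/def2-SVP and the LUMO of partner B at 0.7 eV at B3LYP-D3(BJ)/def2-SVP. Of the two pairings of these orbitals, the gap from the HOMO of partner B to the LUMO of partner A at B3LYP-D3(BJ)/def2-SVP, 6.5 eV, is smaller than the gap from the HOMO of partner A to the LUMO of partner B at B3LYP-D3(BJ)/def2-SVP, 7.1 eV. Reaching the saddle point costs each partner a change of shape, and the electronic distortion energy of partner B at B3LYP-D3(BJ)/def2-SVP in the gas phase, 8.1 kcal/mol, is smaller than that of partner A, 18.3 kcal/mol. Against that cost stands an electronic interaction energy of -13.9 kcal/mol between the two distorted partners at the transition state at B3LYP-D3(BJ)/def2-SVP in the gas phase. The 18.3 kcal/mol of electronic energy to distort partner A, the 8.1 kcal/mol of electronic energy to distort partner B and the electronic interaction energy of -13.9 kcal/mol between them add up to the barrier of 12.5 kcal/mol in electronic energy above the separated molecules at B3LYP-D3(BJ)/def2-SVP in the gas phase. Across the whole step the calculation has a reaction energy that comes to -67.8 kcal/mol in electronic energy between the minima at the two ends of the path at ωB97M-V/def2-TZVP//B3LYP-D3(BJ)/def2-SVP in the gas phase. The climb to the saddle point appears as a barrier that comes to 23.4 kcal/mol in electronic energy above the complex of the two partners at ωB97M-V/def2-TZVP//B3LYP-D3(BJ)/def2-SVP in the gas phase. The blind forecast of 24.0 kcal/mol for the barrier in electronic energy above the complex of the two partners at ωB97M-V/def2-TZVP//B3LYP-D3(BJ)/def2-SVP in the gas phase turned out 0.6 kcal/mol too high, which counts as a hit.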